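`CN=[C:6]=[N:5]C.N#Cc1cccc([C:7](=[O:8])[OH:1])c1>>C/N=[C:6](/[NH:5]C)[O:8][C:7](c1cccc(C#N)c1)=[O:1]`

`CN=[C:6]=[N:5]C.COc1ccccc1[C:7](=[O:8])[OH:1]>>C/N=[C:6](/[NH:5]C)[O:8][C:7](c1ccccc1OC)=[O:1]`

The two reactions drawn here belong to one class: read from left to right, each is an addition of a carboxylic acid to a carbodiimide over a ring of six, giving the O-acylisourea.

Same in both reactions: the carbodiimide, with its central carbon C6 double-bonded to N5 on one side and to an unlabelled nitrogen on the other, each nitrogen carrying a methyl group. Same as well: the carboxyl group of the acid, where C7 is double-bonded to O8 and single-bonded to O1, and O1 carries H1.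

Bond changes, for both reactions at once: N5-H1 forms, C6-O8 forms, O1-H1 breaks. H1 ends on N5, and O8, the carbonyl oxygen of the acid, becomes the link to C6. N5-C6 drops to a single bond, C7-O1 rises to a double bond, O8-C7 drops to a single bond. The unlabelled nitrogen keeps its double bond to C6.

The one change is the aryl group on C7. C7 neither gains nor loses a neighbour, but both of its bonds to oxygen change order. In the 3-cyanophenyl member the acid is a benzoic acid with a cyano group at the meta position, one ring carbon lying between its ring carbon and the ring carbon that bears C7. In the 2-methoxyphenyl member the acid is a benzoic acid with a methoxy group at the ortho position, on the ring carbon right next to the one that bears C7.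

Each product is an O-acylisourea: C6 carries N5 with its methyl group and the former H1, the unlabelled nitrogen, and O8; O8 is bonded to C7, which now has O1 as its carbonyl oxygen and still bears the aryl group.

The energies at both levels rest on the geometries optimised at B3LYP-D3(BJ)/def2-SVP; both members' barriers are counted from the separated molecules; two barriers that lie 1.0 kcal/mol or less apart count as too close to call; electronic energy and the gas phase apply to every barrier here.

At M06-2X/def2-TZVP the barrier is 5.5 kcal/mol for the 3-cyanophenyl member and 8.1 kcal/mol for the 2-methoxyphenyl member: the two lie 2.6 kcal/mol apart, and the 3-cyanophenyl member has the lower barrier.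

At ωB97M-V/def2-TZVP one finds a barrier of 3.8 kcal/mol for the 3-cyanophenyl member and of 6.7 kcal/mol for the 2-methoxyphenyl member; the gap is 2.9 kcal/mol, and the lower barrier is the 3-cyanophenyl member's.

The change from M06-2X/def2-TZVP to ωB97M-V/def2-TZVP moves the 3-cyanophenyl member's barrier by -1.7 kcal/mol and the 2-methoxyphenyl member's by -1.4 kcal/mol; the 2-methoxyphenyl member's barrier less the 3-cyanophenyl member's makes a gap of +2.6 kcal/mol before the change and of +2.9 kcal/mol after, a move of 0.3 kcal/mol.

With 37 pairs of 37 reactions of this class counted, by size, the median move is 1.5 kcal/mol for a barrier and 0.2 kcal/mol for a gap, and eight gaps of ten move by 0.3 kcal/mol or less; where the gap is called at M06-2X/def2-TZVP, in 19 pairs, the order holds at ωB97M-V/def2-TZVP in 19, turns in none and is too close to call in none; the class's count takes in this pair too.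

If a further pair of this class is in question, the estimate of the gap at ωB97M-V/def2-TZVP is the gap at M06-2X/def2-TZVP, to within 0.3 kcal/mol in eight cases of ten; against a gap's 0.2 kcal/mol, a barrier's own median move is 1.5 kcal/mol: twice as much or more; none of these numbers says how accurate either level is.

With 0.3 kcal/mol, the move of this pair's gap lies within the allowance of 0.3 kcal/mol; the order of the two holds, with the 3-cyanophenyl member the lower at M06-2X/def2-TZVP as at ωB97M-V/def2-TZVP.

How often such an estimate holds was counted on some computed cases of the class; for further cases it may hold less often.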